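Consider the rearrangement `O=[C:4](O)[CH:1]1[C:8](=O)[NH:3]1>>O=[C:4](O)[NH:3][CH:1]=[C:8]=O`, in which a three-membered lactam bearing a carboxylic acid group gives an open-chain ketene. How high is the barrier, and what are the distances N3-C4, C1-C4 and N3-C8 at the transition state? The saddle point and the energies are the RGD1 data set's: electronic energies at B3LYP-D3/TZVP in the gas phase, each side as the set optimised it. The set assigned the saddle point to this reaction with a trained classifier and reports no path followed from it at a DFT level. Bond orders (Wiberg, IAO basis) and IAO charges are ours, at B3LYP-D3(BJ)/def2-SVP on the set's geometries.

The solution begins with the drawn structures. In the reactant, C1, N3 and C8 make up a ring of three atoms; C8 is the ring carbonyl carbon, and C1 bears the carboxyl carbon C4. In the product, C4 is attached to N3, the ring is open, and C1 and C8 are the two carbons of a ketene unit. Comparison of the two sides gives the list of changes. N3-C4 forms. C1-C4 breaks. N3-C8 breaks. C1-C8 rises to a double bond. The carboxyl group therefore changes its place of attachment between two neighbouring ring atoms, and the ring opens at the amide bond.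

What kind of transition state serves both events? The reacting atoms C1, N3, C4 and C8 form a ring of four atoms there. Where does C4 stand between its two partners, and how stretched is the amide bond? The optimised saddle point has N3-C4 at 1.57 Å and C1-C4 at 1.77 Å and N3-C8 at 1.51 Å at the transition state.

How far has each bond changed in this one structure? In terms of bond order, N3-C4 has made 60% of its change in bond order, and C1-C4 has made 45% of its change in bond order. For the ring bond, N3-C8 has made 30% of its change in bond order. On the two bonds to nitrogen: at the transition state, N3-C4 is further along than N3-C8. The evenness of the changes is expressed by a synchronicity of 0.84 at the transition state. On its position, the transition state is central.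

How high is the saddle point? The calculation gives a barrier of 59.6 kcal/mol above the reactant. The balance between the two sides is a reaction energy of -20.6 kcal/mol. The back reaction faces an 80.2 kcal/mol reverse barrier above the product.

The answer: a barrier of 59.6 kcal/mol above the reactant at B3LYP-D3/TZVP; N3-C4 at 1.57 Å and C1-C4 at 1.77 Å and N3-C8 at 1.51 Å at the transition state.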